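Let us look first at what sits on the reacting atoms. In `O=c1o[cH:6][cH:5][cH:8][cH:1]1`, C6 carries the ring oxygen and C1 stands next to the ring carbonyl carbon. In `O=C[C:9](Cl)=[CH2:4]`, C9 carries the chlorine and the aldehyde group, while C4 is a methylene end. We write the step as `O=c1o[cH:6][cH:5][cH:8][cH:1]1.O=C[C:9](Cl)=[CH2:4]>>O=C[C@@:9]1(Cl)[C@@H:6]2OC(=O)[C@@H:1]([CH:8]=[CH:5]2)[CH2:4]1`. The step drawn here, read from left to right, is a Diels-Alder reaction of a 2-pyrone with an alkene. Two bonds form, C1-C4 and C6-C9. C4-C9 drops to a single bond, and C8-C5 rises to a double bond.

What should such a step cost? The forecaster reasoned that the ring oxygen and the lactone carbonyl would make the diene somewhat electron-poor, and that this diene would be less activated than a simple hydrocarbon diene. The forecaster thought that the s-cis aldehyde would keep its conjugation with the alkene and lower the barrier against the other rotamer.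

And what should it release? The forecaster reasoned that two sigma bonds replacing two pi bonds would make the step strongly downhill. The forecaster argued that the ring would give up its delocalization energy, and that the bicyclic lactone bridge and the quaternary carbon bearing chlorine and the aldehyde would cost energy as well. The forecaster concluded that these costs would trim that gain.

Before we write any number, we fix our terms: the level is ωB97M-V/def2-TZVP//B3LYP-D3(BJ)/def2-SVP in the gas phase, the energies are given in electronic energy and a barrier is counted from the separated molecules, unless something else is named. For the saddle point, the calculation finds a barrier of 17.8 kcal/mol at ωB97M-V/def2-TZVP//B3LYP-D3(BJ)/def2-SVP in the gas phase, in electronic energy, above the separated molecules. The blind forecast of 19.0 kcal/mol for the barrier in electronic energy above the separated molecules at ωB97M-V/def2-TZVP//B3LYP-D3(BJ)/def2-SVP in the gas phase lies 1.2 kcal/mol over the calculated value and counts as a hit.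

Now we work through the kinds of energy for this same saddle point. Zero-point energy is the vibrational energy that a molecule keeps even in its lowest vibrational state, which the bare electronic energy leaves out. With that term included, we write a barrier of 19.2 kcal/mol at ωB97M-V/def2-TZVP//B3LYP-D3(BJ)/def2-SVP in the gas phase, in electronic energy with zero-point energy, above the separated molecules. Enthalpy comes next, with a barrier of 18.7 kcal/mol at ωB97M-V/def2-TZVP//B3LYP-D3(BJ)/def2-SVP in the gas phase, in enthalpy, above the separated molecules.

Free energy is the next line on the board, and there we have a barrier of 32.5 kcal/mol at ωB97M-V/def2-TZVP//B3LYP-D3(BJ)/def2-SVP in the gas phase, in free energy (harmonic, 1 atm), above the separated molecules. Going from electronic energy to free energy (harmonic, 1 atm) at B3LYP-D3(BJ)/def2-SVP in the gas phase raises the barrier, counted from the separated molecules, by 14.7 kcal/mol. Treating the low modes after Grimme, we arrive at a barrier of 33.0 kcal/mol at ωB97M-V/def2-TZVP//B3LYP-D3(BJ)/def2-SVP in the gas phase, in free energy (low modes after Grimme, 1 atm), above the separated molecules. Changing the standard state, we write a barrier of 30.6 kcal/mol at ωB97M-V/def2-TZVP//B3LYP-D3(BJ)/def2-SVP in the gas phase, in free energy (harmonic, 1 M), above the separated molecules. The last entry for the saddle point is a barrier of 31.1 kcal/mol at ωB97M-V/def2-TZVP//B3LYP-D3(BJ)/def2-SVP in the gas phase, in free energy (low modes after Grimme, 1 M), above the separated molecules.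

Where does the step lead? The path ends with a reaction energy of -22.1 kcal/mol at ωB97M-V/def2-TZVP//B3LYP-D3(BJ)/def2-SVP in the gas phase, in electronic energy, between the minima at the two ends of the path. We also write a reaction energy of -15.1 kcal/mol at B3LYP-D3(BJ)/def2-SVP in the gas phase, in electronic energy, between the minima at the two ends of the path. The calculation adds a reaction energy of -28.2 kcal/mol at ωB97M-V/def2-TZVP//B3LYP-D3(BJ)/def2-SVP in the gas phase, in electronic energy, between the separate, relaxed molecules of the two sides. The blind forecast of -24.0 kcal/mol for the reaction energy in electronic energy between the separate, relaxed molecules of the two sides at ωB97M-V/def2-TZVP//B3LYP-D3(BJ)/def2-SVP in the gas phase lies 4.2 kcal/mol over the calculated value.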